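`c1cc2S(=O)(=O)N=C(N[CH2:1][C@:8]3([c:5]4ccccc4)[CH2:6][CH2:9][C@@H:3]([CH2:2][CH2:4]3)[NH:7]c3ncccn3)c2c(c1)OC`

The rings first. A benzene ring with a methoxy group is fused to an isothiazole dioxide ring, and the carbon of that ring between the benzene ring and its nitrogen carries an amine nitrogen. From that amine, the methylene C1 runs to C8 of a cyclohexane ring. C8 also holds a phenyl ring through C5, and at the far side of the cyclohexane C3 carries N7, an amine nitrogen bonded to a pyrimidine ring.

`c1cc2S(=O)(=O)N=C(N[CH2:1][C@:8]3([c:5]4ccccc4)[CH2:6][CH2:9][C@@H:3]([CH2:2][CH2:4]3)[NH:7]c3ncccn3)c2c(c1)OC`

Look at the cyclohexane, C8-C6-C9-C3-C2-C4, for that is the part that moves, and the aromatic rings ride along on it. No bond forms or breaks: this is a cyclohexane ring passing out of its chair. C8 is the loaded corner: it holds the methylene arm and the phenyl ring together, with no hydrogen on it. C3 holds N7 and a hydrogen, and C2, C4, C6 and C9 are plain methylene carbons. OrbMol v2 (a neural network potential) provided both geometries and energies.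

The drawing fixes the configuration at C8 and at C3, and it leaves the shape of the ring open. Which way do C1 and C5 point from C8 in the chair, and which way does N7 point from C3? Which chair does the path begin from? What shape does the ring reach at the end of the step? How far does it pucker on the way? And what does the step cost, going and coming back?

In the chair, C1 on C8 is axial, C5 on C8 is equatorial and N7 on C3 is equatorial. The path starts from this chair, which need not be the lower one. The ring starts as a chair and finishes as a twist-boat. The potential was trained to match ωB97M-V with def2-TZVPD. The total pucker of the ring reads 0.54 Å at the transition state, against 0.56 Å in the chair and 0.78 Å in the twist-boat.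

Gas-phase electronic energy is meant, measured from the starting minimum. Leaving the chair costs a barrier of 10.4 kcal/mol. The path was followed from one initial conformer. Counted from the start, the final form is 5.0 kcal/mol higher. The twist-boat pays 5.4 kcal/mol for the reverse step. The other chair lies beyond this step and was not calculated.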